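The question asks which numbers can be quoted as the barrier of the step `CO[C+]([CH:6]=[CH2:5])[C:2](Cl)=[CH2:9]>>COC1=[C:2](Cl)[CH2:9][CH2:5][CH+:6]1`, and what each of those numbers counts.

The answer starts from the structures. In the reactant, the cationic carbon carries the methoxy group and two alkenyl arms. One arm is C6, which bears a hydrogen and is double-bonded to its methylene end C5. The other arm is C2, which bears the chlorine and is double-bonded to its methylene end C9. The two atoms that meet, C5 and C9, are therefore both methylene ends, with hydrogen on the neighbouring C6 and chlorine on the neighbouring C2. C5-C9 forms in this step. C5-C6 drops to a single bond. C2-C9 also drops to a single bond. The product has a five-membered ring. Its methoxy group now sits on a ring carbon that is double-bonded to C2, and the formal positive charge is drawn on C6.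

As drawn, from left to right, this step is a 4 pi electrocyclic ring closure of a pentadienyl cation.

Three questions are open. How high is the barrier? How far does it move from one kind of energy to the next? And from which starting point is it counted?

Energies are given in electronic energy at ωB97M-V/def2-TZVP//B3LYP-D3(BJ)/def2-SVP in the gas phase, unless something else is named, and a barrier is counted from the reactant at its lowest located minimum. For this ring closure the calculation finds a barrier of 14.8 kcal/mol in electronic energy above the reactant at its lowest located minimum at ωB97M-V/def2-TZVP//B3LYP-D3(BJ)/def2-SVP in the gas phase.

Now the kinds of energy, one at a time. Zero-point energy is the vibrational energy that a molecule keeps even at absolute zero. The step then has a barrier of 14.5 kcal/mol in electronic energy with zero-point energy above the reactant at its lowest located minimum at ωB97M-V/def2-TZVP//B3LYP-D3(BJ)/def2-SVP in the gas phase. One kind further on, the same saddle point carries a barrier of 13.9 kcal/mol in enthalpy above the reactant at its lowest located minimum at ωB97M-V/def2-TZVP//B3LYP-D3(BJ)/def2-SVP in the gas phase. Next in the sequence comes a barrier of 15.3 kcal/mol in free energy (harmonic, 1 atm) above the reactant at its lowest located minimum at ωB97M-V/def2-TZVP//B3LYP-D3(BJ)/def2-SVP in the gas phase. At the level of the geometries, going from electronic energy to free energy (harmonic, 1 atm) at B3LYP-D3(BJ)/def2-SVP in the gas phase moves the barrier, counted from the reactant at its lowest located minimum, by 0.5 kcal/mol, which counts as about the same. The treatment of the low modes is the next thing to vary, and it gives a barrier of 15.1 kcal/mol in free energy (low modes after Grimme, 1 atm) above the reactant at its lowest located minimum at ωB97M-V/def2-TZVP//B3LYP-D3(BJ)/def2-SVP in the gas phase. The standard state comes last, with a barrier of 15.3 kcal/mol in free energy (harmonic, 1 M) above the reactant at its lowest located minimum at ωB97M-V/def2-TZVP//B3LYP-D3(BJ)/def2-SVP in the gas phase. With both variations in place, the step has a barrier of 15.1 kcal/mol in free energy (low modes after Grimme, 1 M) above the reactant at its lowest located minimum at ωB97M-V/def2-TZVP//B3LYP-D3(BJ)/def2-SVP in the gas phase.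

What about the starting point? Only one molecule reacts here, so the count begins at that molecule. The minimum at the reactant end of the path is a starting point of its own. From there, the calculation has a barrier of 15.3 kcal/mol in electronic energy above the minimum at the reactant end of the path at ωB97M-V/def2-TZVP//B3LYP-D3(BJ)/def2-SVP in the gas phase.

Where does the step lead? The closure has a reaction energy of -15.3 kcal/mol in electronic energy between the minima at the two ends of the path at ωB97M-V/def2-TZVP//B3LYP-D3(BJ)/def2-SVP in the gas phase. The geometry level has a reaction energy of -14.8 kcal/mol in electronic energy between the minima at the two ends of the path at B3LYP-D3(BJ)/def2-SVP in the gas phase.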